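`Cl[C:2]#[N+:3][N-:5]c1ccccc1.OC[C:1]#[CH:4]>>OC[c:1]1[c:2](Cl)[n:3][n:5](-c2ccccc2)[cH:4]1`

`Cl[C:2]#[N+:3][N-:5]c1ccccc1.C[C:1]#[CH:4]>>C[c:1]1[c:2](Cl)[n:3][n:5](-c2ccccc2)[cH:4]1`

The two reactions drawn here belong to one class: read from left to right, each is a 1,3-dipolar cycloaddition of a nitrile imine to an alkyne.

The single change between the two structures stands on C1 of the alkyne: the hydroxymethyl member carries a hydroxymethyl group there, and the methyl member carries a methyl group. The alkyne of the hydroxymethyl member is propargyl alcohol, and that of the methyl member is propyne. In each, a triple bond joins C1 to C4, and C4 bears a hydrogen. The other reactant is the same nitrile imine in both members. Chlorine sits on C2, which is triple-bonded to the positively charged N3, and N3 is joined to N5, which carries the negative charge and a phenyl ring. In both members, two bonds form, C2-C1 and N5-C4, and no bond is drawn as breaking. C1-C4 and C2-N3, drawn triple in the reactants, stand as ring bonds in the product. The changed group is therefore attached directly to a reacting atom, C1, which gains the new bond to C2. Each product is a pyrazole, a ring of five atoms running C1, C2, N3, N5, C4, with chlorine on C2, phenyl on N5 and hydrogen on C4.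

Which barrier is the lower is said only for gaps over 1.0 kcal/mol; each structure is the one optimised at B3LYP-D3(BJ)/def2-SVP, whatever the level of its energy; all barriers here are electronic energies in the gas phase; both members' barriers are counted from the separated molecules. At M06-2X/def2-TZVP the barrier is 5.8 kcal/mol for the hydroxymethyl member and 8.1 kcal/mol for the methyl member; the hydroxymethyl member's is the lower by 2.3 kcal/mol. The hydroxymethyl member comes to a barrier of 4.3 kcal/mol at ωB97M-V/def2-TZVP, the methyl member to one of 6.6 kcal/mol, a gap of 2.3 kcal/mol with the hydroxymethyl member as the lower. The hydroxymethyl member's barrier moves by -1.5 kcal/mol from M06-2X/def2-TZVP to ωB97M-V/def2-TZVP, the methyl member's by -1.5 kcal/mol: taken as the methyl member's barrier less the hydroxymethyl member's, the gap is +2.3 kcal/mol before the change and after, the same to the tenth. Taking the counted pairs of the class together, 134 pairs of 152 reactions, a gap moves by 0.2 kcal/mol in the median where a barrier moves by 1.5 kcal/mol (sizes alone), and by 0.5 kcal/mol or less in eight pairs of ten; among the 79 pairs with a called gap at M06-2X/def2-TZVP the order is the same at ωB97M-V/def2-TZVP for 73, the other way round for none and too close to call for 6; this pair is among those counted. Should a further pair of this class come up, take the gap at M06-2X/def2-TZVP as the estimate of the gap at ωB97M-V/def2-TZVP, usually to within 0.5 kcal/mol; against a gap's 0.2 kcal/mol, a barrier's own median move is 1.5 kcal/mol: twice as much or more; these numbers leave aside how near either level comes to the truth. This pair's own move of the gap, 0.0 kcal/mol, lies within the 0.5 kcal/mol that covers eight cases of ten; the pair's order holds: the hydroxymethyl member has the lower barrier at M06-2X/def2-TZVP and at ωB97M-V/def2-TZVP.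

How often such an estimate holds was counted on some computed cases of the class; for further cases it may hold less often.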